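The bonds to make and break, by atom label, come off this drawing: `Brc1ccc([C@@H:4]([F:6])[CH2:1][SiH3:7])cc1>>[F:6][SiH3:7].Brc1ccc([CH:4]=[CH2:1])cc1`.

The step drawn here, read from left to right, is a four-centre beta-elimination of a 2-substituted ethylsilane.

Si7-F6 is the new bond on the product side, and it is the one bond that forms. Two bonds are gone: Si7-C1 and C4-F6. C1-C4 is a single bond on the left and rises to a double bond on the right.

The left side is one molecule, a two-carbon chain with a silyl group at one end and a para-bromophenyl ring at the other. C1 is the methylene carbon and holds the silicon, Si7, with its three hydrogens. C4 is the benzylic carbon and holds the fluorine, F6. C4 is also a stereocentre, drawn as a single enantiomer, and F6 and Si7 start out on neighbouring carbons, with no bond between them.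

The right side is two separate molecules. One is fluorosilane, where Si7 has traded C1 for F6 and still has four bonds. The other is para-bromostyrene, where C1 is the terminal methylene of the vinyl group and C4 is the alkene carbon attached to the ring. C4 is no longer a stereocentre in this molecule, and the new double bond is joined directly to the ring.

In this class one molecule becomes two; the geometries, the harmonic frequencies and the energies all come from one level, B3LYP-D3(BJ)/def2-SVP in the gas phase; each reaction energy is the difference between the separate, relaxed molecules of the two sides: what the product side has, less what the reactant side has; 298.15 K, every species an ideal gas at 1 atm.

The electronic reaction energy of this step, -9.6 kcal/mol, becomes -22.7 kcal/mol in free energy: the correction amounts to -13.1 kcal/mol.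

-11.4 kcal/mol is the entropy term by itself: splitting one molecule into two trades vibration for translation and rotation; zero-point energy and thermal enthalpy make up the other -1.7 kcal/mol of the correction.

Across all classes, over 8,144 computed steps in which one molecule becomes two (none larger than 24 non-hydrogen atoms), the correction has a median of -15.1 kcal/mol, and four in five lie between -17.1 kcal/mol and -13.3 kcal/mol; without a class to go by, the estimate is the electronic reaction energy less 15.1 kcal/mol, give or take 2.0 kcal/mol. The margin is too narrow for some kinds of splitting, though, which take off about 18 kcal/mol.

For the 158 steps counted in this class alone the correction has a median of -13.3 kcal/mol and spans -14.4 kcal/mol to -12.7 kcal/mol in four cases of five; this step lies inside that range.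

With the class known, take 13.3 kcal/mol off a further step's electronic reaction energy to get the one in free energy, with a margin of 1.1 kcal/mol, as far as that range reaches from the median; a margin here is on the correction alone, not on the reaction energy's own accuracy.

This step by the coarser rule: -24.7 kcal/mol, against -22.7 kcal/mol from the calculation, a gap of 2.0 kcal/mol, inside that rule's margin of 2.0 kcal/mol.

The class's rule, worked likewise: -9.6 kcal/mol less 13.3 kcal/mol gives -22.9 kcal/mol, 0.2 kcal/mol from the computed -22.7 kcal/mol, inside the class's margin of 1.1 kcal/mol; on this step the class's rule is the closer of the two.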